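`N[c:1]1o[cH:8][cH:2][cH:4]1`

Both reactants are furans with an amino group on C1, the ring carbon next to the ring oxygen: `N[c:1]1o[cH:8][cH:2][cH:4]1` and `N[c:1]1o[cH:8][c:2](N)[cH:4]1`. In each, C1-C8 forms across the five-membered ring, and the product is a bicycle in which an oxygen-containing three-membered ring shares this new bond with a four-membered carbon ring, as in `N[C@@:1]12O[C@@H:8]1[CH:2]=[CH:4]2`. In the drawn structures C1-C4 drops to a single bond, the double bond moves to the link between C2 and C4, and the link between C2 and C8 drops to a single bond. The one change between the members sits on C2: a hydrogen there in the one, a second amino group in the other. C2 is bonded to C8, an end of the new bond, and takes no new bond partner itself.

The forecaster reasoned that an amino group on C2 would push electron density toward C8. It reasoned that the ring's delocalisation would already be weakened by two such groups and would be given up at a smaller price. The forecaster also thought that this group would steady any positive character on C2 during the shift of the double bond, and that C8 would stay nucleophilic toward C1. The amino member was therefore expected to have the lower barrier. The forecaster expected only a limited gap, since C2 would see just a migrating double bond.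

For all energies that come now, the level is ωB97M-V/def2-TZVP//B3LYP-D3(BJ)/def2-SVP in the gas phase and the energies are given in electronic energy, unless something else is named; a barrier is counted from the minimum at the reactant end of the path. On the order of the two members, the blind forecast that the amino member would have the lower barrier holds: the barrier in electronic energy above the minimum at the reactant end of the path at ωB97M-V/def2-TZVP//B3LYP-D3(BJ)/def2-SVP in the gas phase for the hydrogen member, 88.7 kcal/mol, is higher than that for the amino member, 75.1 kcal/mol. As the calculation has it, the barrier in electronic energy above the minimum at the reactant end of the path at ωB97M-V/def2-TZVP//B3LYP-D3(BJ)/def2-SVP in the gas phase of the amino member lies 13.6 kcal/mol below that of the hydrogen member. For the size of that difference, the blind forecast of 3.0 kcal/mol for the gap by which the amino member would lie below the other, both barriers taken in electronic energy above the minimum at the reactant end of the path at ωB97M-V/def2-TZVP//B3LYP-D3(BJ)/def2-SVP in the gas phase, came out 10.6 kcal/mol too small.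

The next thing to inspect is each saddle point, beginning with the new bond; charges are IAO charges and bond orders are Wiberg bond orders in the IAO basis, at B3LYP-D3(BJ)/def2-SVP. Along C1-C8, the share of its change in bond order that C1-C8 has made at the transition state of the hydrogen member, 39%, is smaller than that at the transition state of the amino member, 47%. By the same bond orders, the transition state of the hydrogen member is early, and the transition state of the amino member is central. The end of the new bond that carries the amino group in both members is C1, and there the charge on C1 at the transition state of the hydrogen member, 0.45 e, is more positive than that at the transition state of the amino member, 0.42 e. At the far end of the step, the reaction energy in electronic energy between the minima at the two ends of the path at ωB97M-V/def2-TZVP//B3LYP-D3(BJ)/def2-SVP in the gas phase for the hydrogen member, 66.6 kcal/mol, is higher than that for the amino member, 57.9 kcal/mol. What remains is C8, the neighbour of the varied position, where the charge on C8 at the transition state of the amino member, -0.24 e, is more negative than that at the transition state of the hydrogen member, -0.18 e. Which charge goes with the barrier in this pair?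

In this pair the lower barrier in electronic energy above the minimum at the reactant end of the path at ωB97M-V/def2-TZVP//B3LYP-D3(BJ)/def2-SVP in the gas phase goes with the more negative charge on C8 at the transition state.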